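What could the forecaster see? It had the two structures, the bonds that change, the level, the medium and the question. It had no number from the calculation. I start from the same place and write the step down: `C[Si](C)(C)C[N:1]=[N+:7]=[N-:2].N#C[C:9]#[C:3]C#N>>C[Si](C)(C)C[n:1]1[n:7][n:2][c:3](C#N)[c:9]1C#N`. As drawn, from left to right, this step is a 1,3-dipolar cycloaddition of an azide to an alkyne. Partner A is `C[Si](C)(C)C[N:1]=[N+:7]=[N-:2]`, which bears N1, N2 and N7, and partner B is `N#C[C:9]#[C:3]C#N`, which bears C3 and C9.

I read the drawing atom by atom. N1 carries a methylene group, and that methylene carbon carries the trimethylsilyl group. N7 stands in the middle of the azide chain. N2 is its free end. C9 and C3 are the two carbons of the triple bond, and each bears one cyano group. Partner B reads the same from either end. The two new bonds are N1-C9 and N2-C3. The product is a ring of five atoms, three of them nitrogen and two of them carbon.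

Now I follow the forecaster's reasoning. The forecaster reasoned that the two cyano groups would leave the triple bond very poor in electrons. It reasoned that the silicon-bearing group would push the occupied orbital of the azide upward. The forecaster concluded that electrons should flow from partner A into partner B. A stronger donor meeting a stronger acceptor should mean a small orbital gap. The forecaster expected a barrier below that of an azide and an alkyne without these groups. The forecaster mistook N2 for the more nucleophilic end of the dipole, which in an azide is the substituted nitrogen, here N1. It expected N2-C3 to be the shorter forming bond at the transition state, with N1-C9 the longer. It reasoned that a strongly exothermic ring closure should give a reactant-like transition state. The forecaster expected long forming bonds and an early transition state.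

I turn to the calculation and commit to one question at a time. How many stages does the path have? The path has a single stage. Then I go to the forming bonds. The optimised structure has an N1-C9 distance of 2.07 Å at the transition state. The forecast of 2.25 Å for N1-C9 came out 0.18 Å too long. At the other end of the azide stands an N2-C3 distance of 2.26 Å. The forecast of 2.10 Å for N2-C3 came out 0.16 Å too short. Side by side, N1-C9 at the transition state, 2.07 Å, is shorter than N2-C3, 2.26 Å. The finished ring has an N1-C9 distance of 1.36 Å at the product end of the path and an N2-C3 distance of 1.36 Å.

How far have the bonds come at the top of the path? I need a scale. The charges are IAO charges and the bond orders are of Wiberg's kind, in the IAO basis, at B3LYP-D3(BJ)/def2-SVP. On this scale I read N1-C9 with a bond order of 0.32 at the transition state and N2-C3 with a bond order of 0.26. Inside the partners I read N7-N2 with a bond order of 2.14 and C9-C3 with a bond order of 2.23. Progress is the next thing I want. N1-C9 has made 25% of its change in bond order, and N2-C3 has made 19% of its change in bond order. The two forming bonds have made 22% of their change in bond order on average. The blind forecast that the transition state would be early holds: this is an early transition state.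

Which way has charge moved by now? Partner A has given up 0.19 e of charge at the transition state, and partner B has taken up 0.19 e of charge at the transition state.

Energies remain. The setting, unless another is named: enthalpy, M06-2X/def2-TZVP//B3LYP-D3(BJ)/def2-SVP, the gas phase, with a barrier measured from the separated molecules. I begin with the orbitals. The gap from the HOMO of partner B to the LUMO of partner A at B3LYP-D3(BJ)/def2-SVP, 8.4 eV, is larger than the gap from the HOMO of partner A to the LUMO of partner B at B3LYP-D3(BJ)/def2-SVP, 3.2 eV. Then comes the cost of reaching the geometry of the transition state. The electronic distortion energy of partner B at B3LYP-D3(BJ)/def2-SVP in the gas phase, 12.1 kcal/mol, is smaller than that of partner A, 16.3 kcal/mol. I now set that cost against the interaction. The 16.3 kcal/mol of electronic energy to distort partner A, the 12.1 kcal/mol of electronic energy to distort partner B and the electronic interaction energy of -20.3 kcal/mol between them add up to the barrier of 8.1 kcal/mol in electronic energy above the separated molecules at B3LYP-D3(BJ)/def2-SVP in the gas phase. The step as a whole carries a -72.6 kcal/mol reaction energy between the separate, relaxed molecules of the two sides, in enthalpy at M06-2X/def2-TZVP//B3LYP-D3(BJ)/def2-SVP in the gas phase. One climb is left, the one I set out to find. It comes to a barrier of 14.9 kcal/mol above the separated molecules, in enthalpy at M06-2X/def2-TZVP//B3LYP-D3(BJ)/def2-SVP in the gas phase. The blind forecast of 12.0 kcal/mol for the barrier in enthalpy above the separated molecules at M06-2X/def2-TZVP//B3LYP-D3(BJ)/def2-SVP in the gas phase came out 2.9 kcal/mol too low.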